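`C[C:6]([O:7]/[CH:9]=N\N)=[CH2:2]`

C6 carries a methyl group, a double bond to the methylene end C2, and the oxygen O7. O7 links C6 to C9, which bears one hydrogen and a double bond to a nitrogen, and that nitrogen bears an amino group. The step as drawn: `C[C:6]([O:7]/[CH:9]=N\N)=[CH2:2]>>C[C:6](=[O:7])[CH2:2]/[CH:9]=N\N`. Reading across the arrow, C9 leaves O7 and ends up on C2. So C9-C2 forms and C9-O7 breaks, while C6-O7 rises to a double bond and C6-C2 drops to a single bond. The reacting atoms C9, C2, C6 and O7 make a ring of four atoms at the transition state.

The forecaster reasoned that a shift across four atoms would get no help from orbital symmetry. It reasoned that the transition state would need charge separation for its stabilization. The forecaster pictured a tight ion pair with positive charge spread over both nitrogens of the C9 fragment and negative charge shared by O7 and C2. The forecaster expected C9-O7 to be substantially loosened before C9-C2 had much strength. Both bonds should still change in one single passage with no intermediate. The four-center arrangement should force intermediate bond lengths at the saddle, so the transition state should be central. The forecaster thought that charge separation would cost energy and that the stabilized C9 fragment would keep the barrier down.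

Now the path. What follows is electronic energy at B3LYP-D3(BJ)/def2-SVP in the gas phase wherever nothing else is named, with each barrier counted from the minimum at the reactant end of the path. Bond orders are Wiberg bond orders in the IAO basis. Look at C9 and its two neighbours, C2 and O7: 3% into the stretch of the path in which the bonds change, the electronic energy at B3LYP-D3(BJ)/def2-SVP in the gas phase stands at 20.5 kcal/mol above the minimum at the reactant end of the path; C9-C2 is 2.43 Å long (bond order 0.03), C9-O7 is 1.48 Å long (0.89).

Where does the transition state lie? The transition state lies at 48% of the stretch of the path in which the bonds change. The blind forecast that the transition state would be central holds: judged by how far the bond changes have come, the transition state is central. The pair to look at there is C9-C2 and C9-O7: 48% into the stretch of the path in which the bonds change, the electronic energy at B3LYP-D3(BJ)/def2-SVP in the gas phase stands at 59.7 kcal/mol above the minimum at the reactant end of the path; C9-C2 is 2.10 Å long (bond order 0.40), C9-O7 is 1.87 Å long (0.42). The point at 48% of that stretch is not the path's end: its energy stands 70.1 kcal/mol above the minimum at the product end of the path. The step as a whole comes with a reaction energy in electronic energy between the minima at the two ends of the path at B3LYP-D3(BJ)/def2-SVP in the gas phase that comes to -10.4 kcal/mol.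

How high is the barrier? The calculation arrives at a barrier in electronic energy above the minimum at the reactant end of the path at B3LYP-D3(BJ)/def2-SVP in the gas phase that comes to 59.7 kcal/mol. Beside it stands a barrier in electronic energy above the minimum at the reactant end of the path at ωB97M-V/def2-TZVP//B3LYP-D3(BJ)/def2-SVP in the gas phase that comes to 62.4 kcal/mol. On the height, the blind forecast of 38.0 kcal/mol for the barrier in electronic energy above the minimum at the reactant end of the path at B3LYP-D3(BJ)/def2-SVP in the gas phase lies 21.7 kcal/mol under the calculated value.

Do the bonds change together or one after the other? The blind forecast that the path would run in one stage holds: along the path the bonds change in one stage. Bond by bond, C9-O7 reaches half of its change at 43% of the stretch of the path in which the bonds change, and C9-C2 reaches half of its change at 53% of that stretch. At the transition state, C9-O7 is further along than C9-C2. Their sequence along the path: the blind forecast that C9-O7 would change before C9-C2 along the path has the numbers leaning its way: they put C9-O7 ahead, though not by enough on every measure for a firm call.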